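If a four-membered ring can open to two alkenes that carry the same groups on the same carbons, how far apart do the two barriers sit?

The starting ring, with its reacting atoms labelled, opens like this on the E-alkene path: `CO[C@H:3]1[C:4](=O)[CH:9]=[C:8]1c1ccc(C#N)cc1>>CO/[CH:3]=[C:8](/c1ccc(C#N)cc1)[CH:9]=[C:4]=O`. On the Z-alkene path the drawing is this: `CO[C@@H:3]1[C:4](=O)[CH:9]=[C:8]1c1ccc(C#N)cc1>>CO/[CH:3]=[C:8](\c1ccc(C#N)cc1)[CH:9]=[C:4]=O`. The starting rings in the two drawings are mirror images, but either enantiomer can take either path.

Read the ring atom by atom, the way you read any substrate before planning with it. C3 carries the methoxy group and one hydrogen. C4 is the carbonyl carbon. C9 carries a hydrogen. C8 carries the benzene ring with the cyano group on it. The ring double bond lies between C9 and C8, and C3 closes the ring by its links to C4 and C8.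

Now the changes to the skeleton, and they read alike on both drawings. C4-C3 breaks. In the same step C4-C9 rises to a double bond, and C4 ends up as the middle carbon of a ketene, with its oxygen still attached. C9-C8 drops to a single bond. C8-C3 rises to a double bond, and this is the new alkene, with the methoxy group on C3 and the benzene ring and the ketene arm on C8.

The bonds give no fork at all. The two paths differ by name: E-alkene and Z-alkene, the two geometries of C8-C3 in the open product. Anyone planning work on that product wants to know which alkene geometry goes with which barrier.

One word on terms: by bond order is meant the Wiberg bond order in the IAO basis, by charge the IAO charge, at B3LYP-D3(BJ)/def2-SVP.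

That leaves plain questions for the calculation. Where between ring and ketene does each transition state stand? How high is each barrier? Do the atoms of the breaking bond carry different charges on the two paths? And how do the open products compare with the ring?

Take the position of the saddle points to begin with. In the calculation, the transition state is central in both paths.

Next come the heights of those two saddle points, and energies need their convention. Unless something else is named, an energy here is an electronic energy at ωB97M-V/def2-TZVP on geometries from B3LYP-D3(BJ)/def2-SVP in the gas phase, and a barrier is counted from the reactant at its lowest located minimum. Going from the E-alkene path to the Z-alkene path lowers the barrier in electronic energy above the reactant at its lowest located minimum at ωB97M-V/def2-TZVP//B3LYP-D3(BJ)/def2-SVP in the gas phase by 11.8 kcal/mol, from 37.0 kcal/mol to 25.2 kcal/mol.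

With both barriers now in view, the Z-alkene path is favoured over the E-alkene path, of the paths computed.

What sets the two transition states apart? A good place to look is the pair of atoms at the ends of the bond that breaks, C4 and C3. The two paths are about the same in the charge on C4 and the charge on C3, all at the transition state.

Now set each open product beside the ring it came from. Here the reaction energy in electronic energy between the reactant and the product, each at its lowest located minimum at ωB97M-V/def2-TZVP//B3LYP-D3(BJ)/def2-SVP in the gas phase on the Z-alkene path, -0.1 kcal/mol, is higher than that on the E-alkene path, -2.8 kcal/mol.

A last look at the two saddle points, this time at the level used for the geometries: the barrier in electronic energy above the reactant at its lowest located minimum at B3LYP-D3(BJ)/def2-SVP in the gas phase on the Z-alkene path, 21.4 kcal/mol, is lower than that on the E-alkene path, 32.8 kcal/mol.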